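In the reaction `CC(=O)[N:7]=[S@:4](c1ccoc1)[CH2:8][C:3](C)=[CH2:2]>>CC(=O)[N:7]([CH2:2][C:3](C)=[CH2:8])[S:4]c1ccoc1`, sulfur S4 of the reactant carries three groups as drawn: a furan ring bonded through carbon, the nitrogen N7 with its acetyl group, and the methylene C8. Next to C8 stands C3, which bears a methyl group and a double bond to the terminal methylene C2. On the product side, N7 keeps the acetyl group and S4 and now carries C2 as well, while S4 keeps the furan ring and has lost its link to the carbon chain.

The step drawn here, read from left to right, is a [2,3] rearrangement of an allyl sulfilimine to an N-allyl sulfenamide.

Reading the two sides against each other gives the bond changes. C2-N7 forms and C8-S4 breaks. C2-C3 and S4-N7 each drop to a single bond, and C3-C8 rises to a double bond. The methyl group on C3, the acetyl group on N7 and the furan ring on S4 stand outside these changes as drawn. The three-carbon chain therefore ends up attached through its other end: C8 was the atom on sulfur, and C2 is the atom on nitrogen.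

The saddle point and the minima on both sides were optimised at B3LYP-D3(BJ)/def2-SVP in the gas phase. Every other level named below is a single-point evaluation on those same structures. Two questions stay open. How high is the barrier at the level of the geometries, and what does the number read at a level with another basis set, another functional, or both?

Unless something else is named, barriers are counted from the reactant at its lowest located minimum and given in electronic energy, in the gas phase, at B3LYP-D3(BJ)/def2-SVP. The calculation assigns the step a 16.3 kcal/mol barrier in electronic energy above the reactant at its lowest located minimum at B3LYP-D3(BJ)/def2-SVP in the gas phase. The opening single point yields an 18.8 kcal/mol barrier in electronic energy above the reactant at its lowest located minimum at B3LYP/6-31G(d)//B3LYP-D3(BJ)/def2-SVP in the gas phase. The next single point, on the basis set of the geometries, comes to a 19.7 kcal/mol barrier in electronic energy above the reactant at its lowest located minimum at PBE0-D3(BJ)/def2-SVP//B3LYP-D3(BJ)/def2-SVP in the gas phase. The remaining single point yields a 25.5 kcal/mol barrier in electronic energy above the reactant at its lowest located minimum at ωB97X-D/def2-TZVP//B3LYP-D3(BJ)/def2-SVP in the gas phase.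

Now the two ends of the path. The two minima are separated by a reaction energy that comes to -31.3 kcal/mol in electronic energy between the reactant and the product, each at its lowest located minimum at B3LYP-D3(BJ)/def2-SVP in the gas phase. The same structures show a reaction energy that comes to -26.8 kcal/mol in electronic energy between the reactant and the product, each at its lowest located minimum at B3LYP/6-31G(d)//B3LYP-D3(BJ)/def2-SVP in the gas phase. Next stands a reaction energy that comes to -30.8 kcal/mol in electronic energy between the reactant and the product, each at its lowest located minimum at PBE0-D3(BJ)/def2-SVP//B3LYP-D3(BJ)/def2-SVP in the gas phase. The remaining evaluation yields a reaction energy that comes to -24.5 kcal/mol in electronic energy between the reactant and the product, each at its lowest located minimum at ωB97X-D/def2-TZVP//B3LYP-D3(BJ)/def2-SVP in the gas phase.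

How far does each single point stand from the barrier at the level of the geometries? In electronic energy in the gas phase, the change from B3LYP-D3(BJ)/def2-SVP to B3LYP/6-31G(d)//B3LYP-D3(BJ)/def2-SVP raises the barrier, counted from the reactant at its lowest located minimum, by 2.5 kcal/mol. For the next level, in electronic energy in the gas phase, the change from B3LYP-D3(BJ)/def2-SVP to PBE0-D3(BJ)/def2-SVP//B3LYP-D3(BJ)/def2-SVP raises the barrier, counted from the reactant at its lowest located minimum, by 3.4 kcal/mol. Finally, in electronic energy in the gas phase, the change from B3LYP-D3(BJ)/def2-SVP to ωB97X-D/def2-TZVP//B3LYP-D3(BJ)/def2-SVP raises the barrier, counted from the reactant at its lowest located minimum, by 9.2 kcal/mol.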